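`Br[c:2]1o[cH:1][cH:9][cH:8]1.N/C(=[O+]\[B-](Cl)(Cl)Cl)[CH:7]=[CH2:3]`

I start with the ring in which the bonds change. At the saddle point the reacting atoms form a ring of six: C1, C9, C8, C2, C3, C7. I write the two molecules down. One is the bromofuran `Br[c:2]1o[cH:1][cH:9][cH:8]1`. The other is the acrylamide with boron trichloride on its oxygen, `N/C(=[O+]\[B-](Cl)(Cl)Cl)[CH:7]=[CH2:3]`.

Now the bonds. C2 carries the bromine, and C3 is the methylene end of the alkene. C2-C3 forms. C1 is the furan carbon on the other side of the ring oxygen, and C7 is the alkene carbon next to the amide carbon. C1-C7 forms. That makes two new bonds. C3-C7 drops to a single bond. C2-C8 drops to a single bond, and C9-C1 drops to a single bond as well. C8-C9 rises to a double bond. The product is `N/C(=[O+]\[B-](Cl)(Cl)Cl)[C@@H:7]1[C@H:1]2O[C@:2](Br)([CH:8]=[CH:9]2)[CH2:3]1`, an oxygen-bridged bicycle with bromine at the bridgehead C2. The approach is endo, the acrylamide is s-cis, and boron stands anti.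

How high is this saddle point? And how does the answer depend on the level named with it? I need a convention before any energy: energies are given in electronic energy at B3LYP-D3(BJ)/def2-SVP in the gas phase, unless something else is named, and a barrier is counted from the separated molecules. The saddle point and the minima on both sides were optimised at that same level, and every other level is a single point on those geometries.

The geometry's own level comes to a barrier in electronic energy above the separated molecules at B3LYP-D3(BJ)/def2-SVP in the gas phase that comes to 3.7 kcal/mol. The product side lies at a -14.1 kcal/mol reaction energy in electronic energy between the separate, relaxed molecules of the two sides at B3LYP-D3(BJ)/def2-SVP in the gas phase.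

I keep the basis set and take the next name. For the saddle point I get a barrier in electronic energy above the separated molecules at PBE0-D3(BJ)/def2-SVP//B3LYP-D3(BJ)/def2-SVP in the gas phase that comes to 1.6 kcal/mol. Against the starting value, going from B3LYP-D3(BJ)/def2-SVP to PBE0-D3(BJ)/def2-SVP//B3LYP-D3(BJ)/def2-SVP, in electronic energy in the gas phase, lowers the barrier, counted from the separated molecules, by 2.1 kcal/mol.

Next name, same basis set. As for the shift, going from B3LYP-D3(BJ)/def2-SVP to ωB97X-D/def2-SVP//B3LYP-D3(BJ)/def2-SVP, in electronic energy in the gas phase, raises the barrier, counted from the separated molecules, by 3.7 kcal/mol.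

Now the other basis set. On the same geometries I find a barrier in electronic energy above the separated molecules at B3LYP-D3(BJ)/def2-TZVP//B3LYP-D3(BJ)/def2-SVP in the gas phase that comes to 8.6 kcal/mol. Here going from B3LYP-D3(BJ)/def2-SVP to B3LYP-D3(BJ)/def2-TZVP//B3LYP-D3(BJ)/def2-SVP, in electronic energy in the gas phase, raises the barrier, counted from the separated molecules, by 4.9 kcal/mol.

One level is left. It has a barrier in electronic energy above the separated molecules at M06-2X/def2-TZVP//B3LYP-D3(BJ)/def2-SVP in the gas phase that comes to 10.4 kcal/mol.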